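`CC/[N:2]=[C:1](\COC)[N:8](C)[C:3](C)=O`

Which bonds have to be made and broken here? Look at C3-N2 and C3-N8 in the reaction as drawn: `CC/[N:2]=[C:1](\COC)[N:8](C)[C:3](C)=O>>CC[N:2](/[C:1](COC)=[N:8]/C)[C:3](C)=O`. As drawn, from left to right, this step is a 1,3-shift of an acyl group between the two nitrogens of an amidine.

Start with the reactant and read it atom by atom. What does C1 carry? Three things: a double bond to N2, a single bond to N8, and a methoxymethyl group, that is, a methylene carbon joined to an oxygen that in turn bears a methyl group. What sits on N2? An ethyl group, and besides C1 nothing else. N8 has three single bonds: one to C1, one to a methyl group and one to C3. And C3? It is the carbonyl carbon of an acetyl group, so it bears a doubly bonded oxygen and a methyl group of its own. You can see that the two nitrogens differ: one has an ethyl group, the other a methyl group, and in the reactant the acetyl group stands on the nitrogen with the methyl group. Neither side of the reaction has a ring as drawn, and one molecule gives one molecule, with the same atoms on both sides.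

Now, what has to change? C3-N8 breaks and C3-N2 forms, and the acetyl group now stands on the nitrogen with the ethyl group. What about the two bonds from C1 to the nitrogens? N8-C1 rises to a double bond, and C1-N2 drops to a single bond. In the product, then, N2 has three single bonds, to the ethyl group, to C1 and to C3, while N8 bears its methyl group and the double bond to C1. C1 still carries the methoxymethyl group.

In this class one molecule passes through the saddle point; level, geometries and harmonic frequencies: B3LYP-D3(BJ)/def2-SVP; an ideal gas, 298.15 K, 1 atm; barriers count from the reactant at its lowest located minimum. The Gibbs free energy of activation is the electronic barrier plus the changes in zero-point energy and thermal enthalpy, plus the entropy term, which is minus the temperature times the change in entropy. This reaction's barrier: 30.8 kcal/mol in electronic energy, 28.7 kcal/mol in free energy; the correction is -2.1 kcal/mol. The entropy term alone comes to -0.3 kcal/mol: a single molecule keeps its translation and nearly all its rotation on the way to the saddle point. 59 reactions counted for the class: a median correction of -1.3 kcal/mol, four in five between -2.1 kcal/mol and -0.5 kcal/mol; here it lies at the lower end of that range. Among these reactions a correction of -1.3 kcal/mol brought the electronic barrier to the one in free energy, within a margin of 0.8 kcal/mol, in at least four cases in five. For this reaction the median correction gives 29.5 kcal/mol, the computed barrier 28.7 kcal/mol: a gap of 0.8 kcal/mol, inside the margin.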